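`Br/[CH:8]=[CH:5]/[CH:6]=[CH2:9].O=C1CC[CH:1]=[C:2]1Br`

Trust no barrier until it is clear what it belongs to, beginning with the atoms. At the saddle point the reacting atoms C1, C2, C8, C5, C6 and C9 form a ring of six atoms, and its shape is exo. The diene `Br/[CH:8]=[CH:5]/[CH:6]=[CH2:9]` carries a bromine on C8 and ends in the methylene carbon C9. Its partner `O=C1CC[CH:1]=[C:2]1Br` is a five-membered ring ketone with a bromine on C2, the carbon next to the carbonyl group. Reading the product `O=C1CC[C@H:1]2[CH2:9][CH:6]=[CH:5][C@H:8](Br)[C@@:2]12Br` against these two, C9-C1 forms and C8-C2 forms. C6-C5 rises to a double bond. C9-C6 drops to a single bond, C5-C8 drops to a single bond, and C1-C2 drops to a single bond.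

What has to be fixed before any energy can be quoted? The convention: barriers are counted from the separated molecules; unless something else is named they are given in electronic energy, in the gas phase, at B3LYP-D3(BJ)/def2-SVP. The saddle point and the minima on both sides were optimised at that level, and every other level named below is a single point on those structures.

How far does the quoted barrier depend on the level that is named with it? Which way does each change of level take it, and by how much? These questions are open until each level has been asked in turn.

Start with the level that shares the name of the functional: set against B3LYP-D3(BJ)/def2-SVP, B3LYP/6-31G(d)//B3LYP-D3(BJ)/def2-SVP raises the barrier, counted from the separated molecules, by 13.9 kcal/mol, both in electronic energy in the gas phase (this shift includes the effect of dropping the dispersion correction). Next comes another functional with the basis set of the geometry: set against B3LYP-D3(BJ)/def2-SVP, PBE0-D3(BJ)/def2-SVP//B3LYP-D3(BJ)/def2-SVP lowers the barrier, counted from the separated molecules, by 1.6 kcal/mol, both in electronic energy in the gas phase. What happens when that second functional is paired with the other basis set? Here, set against B3LYP-D3(BJ)/def2-SVP, PBE0-D3(BJ)/def2-TZVP//B3LYP-D3(BJ)/def2-SVP raises the barrier, counted from the separated molecules, by 1.8 kcal/mol, both in electronic energy in the gas phase. One level remains to be asked: set against B3LYP-D3(BJ)/def2-SVP, ωB97X-D/def2-SVP//B3LYP-D3(BJ)/def2-SVP raises the barrier, counted from the separated molecules, by 5.1 kcal/mol, both in electronic energy in the gas phase.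

A shift tells nothing about height until the heights themselves are on the page. What are they, in the same order of levels? For this exo saddle point, the barrier in electronic energy above the separated molecules in the gas phase, always with the saddle point and the minima on both sides as optimised at B3LYP-D3(BJ)/def2-SVP, comes to 13.8 kcal/mol at B3LYP-D3(BJ)/def2-SVP, 27.7 kcal/mol at B3LYP/6-31G(d), 12.2 kcal/mol at PBE0-D3(BJ)/def2-SVP, 15.7 kcal/mol at PBE0-D3(BJ)/def2-TZVP and 18.9 kcal/mol at ωB97X-D/def2-SVP.

And what of the distance between the two sides of the reaction? At the geometry's own level the computed value is a -42.3 kcal/mol reaction energy in electronic energy between the separate, relaxed molecules of the two sides at B3LYP-D3(BJ)/def2-SVP in the gas phase. The first single point yields a -27.9 kcal/mol reaction energy in electronic energy between the separate, relaxed molecules of the two sides at B3LYP/6-31G(d)//B3LYP-D3(BJ)/def2-SVP in the gas phase. The next level returns a -50.8 kcal/mol reaction energy in electronic energy between the separate, relaxed molecules of the two sides at PBE0-D3(BJ)/def2-SVP//B3LYP-D3(BJ)/def2-SVP in the gas phase. With the other basis set one finds a -43.3 kcal/mol reaction energy in electronic energy between the separate, relaxed molecules of the two sides at PBE0-D3(BJ)/def2-TZVP//B3LYP-D3(BJ)/def2-SVP in the gas phase. The remaining level has a -47.0 kcal/mol reaction energy in electronic energy between the separate, relaxed molecules of the two sides at ωB97X-D/def2-SVP//B3LYP-D3(BJ)/def2-SVP in the gas phase.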